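`C=C/[CH:9]=[N+:3](/C)[O-:5].C[C:7](C(F)(F)F)=[O:1]`

Notes to self, on what "the barrier" means for this nitrone step. Start with the groups. In the nitrone, C9 bears a vinyl group and one hydrogen, N3 bears a methyl group and the formal positive charge, and O5 is the formally negative oxygen on N3. In the carbonyl partner, C7 bears a methyl group and a trifluoromethyl group, and O1 is its carbonyl oxygen. As drawn: `C=C/[CH:9]=[N+:3](/C)[O-:5].C[C:7](C(F)(F)F)=[O:1]>>C=C[C@@H:9]1[N:3](C)[O:5][C@@:7](C)(C(F)(F)F)[O:1]1`. As drawn, from left to right, this step is a 1,3-dipolar cycloaddition of a nitrone to a carbonyl group.

C9-O1 is a new bond, and so is O5-C7. They close a five-membered ring of C9, N3, O5, C7 and O1. C9-N3 drops to a single bond, and O1-C7 drops to a single bond. The vinyl group on C9 and both groups on C7 stay in place, and the formal charges on N3 and O5 are gone in the product.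

What is still open? How high is the saddle point of this exo path? High above what: the two separate molecules, or the pair once they have formed a complex? Does the number move with the method, or with a surrounding medium?

Energies are given in electronic energy at ωB97M-V/def2-TZVP//B3LYP-D3(BJ)/def2-SVP in the gas phase, unless something else is named, and a barrier is counted from the separated molecules. The calculation finds a barrier in electronic energy above the separated molecules at ωB97M-V/def2-TZVP//B3LYP-D3(BJ)/def2-SVP in the gas phase that comes to 3.1 kcal/mol. Take the other starting point, the minimum at the reactant end of the path, and the same saddle point carries a barrier in electronic energy above the complex of the two partners at ωB97M-V/def2-TZVP//B3LYP-D3(BJ)/def2-SVP in the gas phase that comes to 13.1 kcal/mol. How far apart do the two zeros lie on the level used for the geometries? Counted from the complex of the two partners the barrier in electronic energy at B3LYP-D3(BJ)/def2-SVP in the gas phase is 13.2 kcal/mol higher than counted from the separated molecules. The depth of the complex is no sharp number here: in a double-zeta basis close partners borrow each other's basis functions, and that lowers both the complex and the transition state by a few kcal/mol against the separated molecules.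

Next question: what happens when the structures stay fixed and the method alone is swapped? On the geometries optimised at B3LYP-D3(BJ)/def2-SVP, the saddle point's and those of the minima on both sides, the barrier in electronic energy above the separated molecules in the gas phase comes to 3.0 kcal/mol at B3LYP-D3(BJ)/def2-SVP, 2.2 kcal/mol at B3LYP-D3(BJ)/6-31G(d), 8.9 kcal/mol at ωB97X-D/def2-TZVP and 3.1 kcal/mol at ωB97M-V/def2-TZVP. Two of these are worth writing out as shifts. Set against B3LYP-D3(BJ)/def2-SVP, B3LYP-D3(BJ)/6-31G(d)//B3LYP-D3(BJ)/def2-SVP moves the barrier, counted from the separated molecules, by 0.8 kcal/mol, which counts as about the same, both in electronic energy in the gas phase. Set against B3LYP-D3(BJ)/def2-SVP, ωB97X-D/def2-TZVP//B3LYP-D3(BJ)/def2-SVP raises the barrier, counted from the separated molecules, by 5.9 kcal/mol, both in electronic energy in the gas phase.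

Last question: what does a continuum medium do to the barrier? Going from the gas phase to a conductor-like polarizable continuum model of toluene at B3LYP-D3(BJ)/def2-SVP, in electronic energy, raises the barrier, counted from the separated molecules, by 1.5 kcal/mol, and going from the gas phase to the SMD (solvation model based on density) continuum model of toluene at B3LYP-D3(BJ)/def2-SVP, in electronic energy, raises the barrier, counted from the separated molecules, by 2.0 kcal/mol. Then the other solvent: going from the gas phase to a conductor-like polarizable continuum model of acetonitrile at B3LYP-D3(BJ)/def2-SVP, in electronic energy, raises the barrier, counted from the separated molecules, by 2.8 kcal/mol, and going from the gas phase to the SMD (solvation model based on density) continuum model of acetonitrile at B3LYP-D3(BJ)/def2-SVP, in electronic energy, raises the barrier, counted from the separated molecules, by 2.4 kcal/mol.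

Where does the step lead? The two ends show a -0.4 kcal/mol reaction energy in electronic energy between the minima at the two ends of the path at B3LYP-D3(BJ)/def2-SVP in the gas phase. The ring closure ends with a -9.4 kcal/mol reaction energy in electronic energy between the minima at the two ends of the path at ωB97M-V/def2-TZVP//B3LYP-D3(BJ)/def2-SVP in the gas phase.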